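The bonds to be made and broken stand in the reaction as drawn: `[H]/N=[C:3](/C)[N:7]=[C:1]=N.[OH2:9]>>[H]/N=[C:1]([NH:7][OH:9])/[C:3](C)=N\[H]`. Three bonds form: C1-C3, N7-H9 and N7-O9. Two break: N7-C3 and O9-H9. N7-C1 drops to a single bond.

What does this do to the skeleton? In the starting molecule, C3 carries the methyl group and a doubly bound nitrogen, and N7 links C3 to C1. In the product, C3 is joined directly to C1. N7 stays on C1 and now bears H9 and the oxygen O9, so the water molecule has been split across N7.

Where do the structures of this step come from? The saddle point and the minima on both sides were optimised at B3LYP-D3(BJ)/def2-SVP, in the gas phase. Every other level used here is a single point on those geometries.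

How high is the barrier at the geometry's own level? Energies are given in electronic energy at B3LYP-D3(BJ)/def2-SVP in the gas phase, unless something else is named, and a barrier is counted from the separated molecules. For this step the calculation yields a barrier in electronic energy above the separated molecules at B3LYP-D3(BJ)/def2-SVP in the gas phase that comes to 80.0 kcal/mol.

What do the two single points give for the same structures? One of them delivers a barrier in electronic energy above the separated molecules at M06-2X/def2-TZVP//B3LYP-D3(BJ)/def2-SVP in the gas phase that comes to 89.2 kcal/mol. The other delivers a barrier in electronic energy above the separated molecules at ωB97M-V/def2-TZVP//B3LYP-D3(BJ)/def2-SVP in the gas phase that comes to 84.9 kcal/mol.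

How far does each single point stand from the geometry's own level? Taking them in the same order, set against B3LYP-D3(BJ)/def2-SVP, M06-2X/def2-TZVP//B3LYP-D3(BJ)/def2-SVP raises the barrier, counted from the separated molecules, by 9.2 kcal/mol, both in electronic energy in the gas phase. For the remaining level, set against B3LYP-D3(BJ)/def2-SVP, ωB97M-V/def2-TZVP//B3LYP-D3(BJ)/def2-SVP raises the barrier, counted from the separated molecules, by 4.9 kcal/mol, both in electronic energy in the gas phase.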